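`C[Si](C)(C)O[C:7]1=[CH:6][CH2:3][CH:11]=[C:10](C)[CH2:8]1`

One bond has to be made, H3-H8, and two have to be broken, H3-C3 and C8-H8, in this reaction: `C[Si](C)(C)O[C:7]1=[CH:6][CH2:3][CH:11]=[C:10](C)[CH2:8]1>>C[Si](C)(C)O[c:7]1[cH:6][cH:3][cH:11][c:10](C)[cH:8]1.[H][H]`. As drawn, from left to right, this step is a loss of dihydrogen from a cyclohexa-1,4-diene to an arene. The starting material is a six-membered carbon ring with two ring double bonds, a trimethylsilyloxy group and a methyl group. The double bonds are C7-C6 and C11-C10, the trimethylsilyloxy group sits on C7 and the methyl group sits on C10. C3 and C8 are the two ring methylene carbons, each bearing two hydrogens: H3 is one of the pair on C3, and H8 is one of the pair on C8. These two carbons stand opposite each other in the ring. C3 lies between C6 and C11, which carry one hydrogen each, while C8 lies between the two substituted carbons, C7 and C10. The product side has two molecules. One is the arene, a methyl-substituted phenyl trimethylsilyl ether, in which C3 and C8 carry one hydrogen each. The other is dihydrogen, made up of H3 and H8. One set of geometries, optimised at B3LYP-D3(BJ)/def2-SVP, serves both levels; reaction energies are differences between the separate, relaxed molecules of the two sides; the energies are electronic, in the gas phase. From B3LYP-D3(BJ)/def2-SVP to ωB97M-V/def2-TZVP this step's reaction energy goes from 0.8 kcal/mol to 3.6 kcal/mol, a shift of +2.8 kcal/mol. For this class (117 counted steps), the same change of level shifts the reaction energy by +2.7 kcal/mol in the median, by +2.3 kcal/mol to +3.5 kcal/mol in eight of ten; this step, one of those counted, lies inside that span. With a further step of this class in hand, the reaction energy at ωB97M-V/def2-TZVP is estimated as the one at B3LYP-D3(BJ)/def2-SVP plus 2.7 kcal/mol; the margin is 0.8 kcal/mol, as far as that span reaches from the median; such a margin covers the move from one level to the other and says nothing of the error left at the second. This step by the rule: 0.8 kcal/mol plus 2.7 kcal/mol comes to 3.5 kcal/mol, against 3.6 kcal/mol at ωB97M-V/def2-TZVP, 0.1 kcal/mol away, inside the margin.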